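Student: What happens along the path when these two molecules react?

Tutor: The reacting atoms form a ring of five, and the drawing shows where they come from: `Br[C:3]#[N+:2][O-:1].COC(=O)[C:9]#[C:5]c1ccccc1>>COC(=O)[c:9]1[o:1][n:2][c:3](Br)[c:5]1-c1ccccc1`. As drawn, from left to right, this step is a 1,3-dipolar cycloaddition of a nitrile oxide to an alkyne. Follow the ring round: O1, N2, C3, C5, C9 and back to O1. Three of these atoms come from the bromine-bearing molecule and two from the alkyne. In the bromine-bearing molecule, C3 carries the bromine and is triple-bonded to N2, and N2 carries O1; the formal charges are plus on N2 and minus on O1. In the alkyne, C5 and C9 share the triple bond, with the phenyl ring on C5 and the ester group on C9. The two ends of that triple bond are different, so the drawing has to say which end goes where: C5 meets C3, and C9 meets O1. Two bonds form, C3-C5 and O1-C9, and they close the ring. C3-N2 and C5-C9, both drawn triple in the reactants, stand as bonds of the ring in the product. There, C3 bears the bromine, C5 the phenyl ring and C9 the ester group. O1 and N2 stay bonded to each other in the product.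

Two conventions come in here. Energies are given in electronic energy at B3LYP-D3(BJ)/def2-SVP in the gas phase, unless something else is named, and a barrier is counted from the complex of the two partners. Also, bond orders are Wiberg bond orders in the IAO basis.

Take the two pairs that have to meet, C3 with C5 and O1 with C9: at 3% of the stretch of the path in which the bonds change the electronic energy at B3LYP-D3(BJ)/def2-SVP in the gas phase is 11.0 kcal/mol above the complex of the two partners, with C3-C5 at 2.51 Å (bond order 0.08), O1-C9 at 2.52 Å (0.06). Where does the transition state lie? The transition state comes at 25% of the stretch of the path in which the bonds change. How high does it stand? The climb comes out as a barrier of 14.9 kcal/mol in electronic energy above the complex of the two partners at B3LYP-D3(BJ)/def2-SVP in the gas phase. Beside it stands a barrier of 17.1 kcal/mol in electronic energy above the complex of the two partners at ωB97M-V/def2-TZVP//B3LYP-D3(BJ)/def2-SVP in the gas phase. How far have the bond changes come at that point? Judged by how far the bond changes have come at the transition state, 19% on average (under 40% early, over 60% late), the transition state is early; the per cent of the stretch says where it lies on the way, which is another measure. Along the path the bonds change in one stage.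

Now look at C3-C5 and O1-C9, the two bonds that close the ring: at 74% of the stretch of the path in which the bonds change the electronic energy at B3LYP-D3(BJ)/def2-SVP in the gas phase is 21.5 kcal/mol below the complex of the two partners, with C3-C5 at 1.61 Å (bond order 0.97), O1-C9 at 1.83 Å (0.75). The point at 74% of that stretch is not the path's end: its energy stands 56.8 kcal/mol above the minimum at the product end of the path. The calculation finds a reaction energy in electronic energy between the minima at the two ends of the path at B3LYP-D3(BJ)/def2-SVP in the gas phase that comes to -78.3 kcal/mol.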